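The bonds to be made and broken carry their atom labels in the reaction `COC(=O)CC[CH2:5][c:3]1[n:9][o:2][c:6](=O)[o:8]1>>COC(=O)CC[CH2:5][N:9]=[C:3]=[O:8].O=[C:6]=[O:2]`. As drawn, from left to right, this step is a loss of carbon dioxide from a dioxazolone to an isocyanate (the Lossen type). The reactant is built on a five-membered ring of C3, N9, O2, C6 and O8. Within this ring, C3 is doubly bonded to N9 and singly bonded to O8, N9 is singly bonded to O2, and C6 stands between O2 and O8. C6 also bears an unlabelled carbonyl oxygen outside the ring. C3 carries the open chain through C5, a methylene carbon; two further methylene groups lead from C5 to a methyl ester group, which has no labelled atom. One bond forms, C5-N9, and three break: C5-C3, N9-O2 and C6-O8. Loss of N9-O2 and C6-O8 opens the ring at two places and divides it into two fragments, one with C3, N9 and O8, the other with C6, O2 and the carbonyl oxygen. As C5-C3 breaks and C5-N9 forms, the chain passes from the ring carbon to the adjacent nitrogen. C3-O8 rises to a double bond, and O2-C6 rises to a double bond. In the isocyanate, N9 now bears the chain through the new C5-N9 bond, and C3 bears N9 and O8, with a double bond to each. In carbon dioxide, C6 bears O2 and the former carbonyl oxygen, also with a double bond to each. Electronic energies in the gas phase, barriers from the reactant at its lowest located minimum; both levels on geometries from B3LYP-D3(BJ)/def2-SVP. Between B3LYP-D3(BJ)/def2-SVP and B3LYP-D3(BJ)/def2-TZVP this step's barrier moves by -3.6 kcal/mol: from 40.2 kcal/mol to 36.6 kcal/mol. Its class, 132 steps computed alike, has a median of -3.9 kcal/mol for that change, with eight of ten from -4.5 kcal/mol to -3.1 kcal/mol: this step lies inside that span. Add the class's median to a barrier at B3LYP-D3(BJ)/def2-SVP: in eight of ten or more of these steps the sum lay within 0.8 kcal/mol of the barrier at B3LYP-D3(BJ)/def2-TZVP; on a next step of the class allow for as much. For this step the sum is 36.3 kcal/mol and the barrier at B3LYP-D3(BJ)/def2-TZVP 36.6 kcal/mol: 0.3 kcal/mol apart, within the allowance. B3LYP-D3(BJ)/def2-TZVP puts this step's barrier too low: on the same geometries ωB97M-V/def2-TZVP gives 43.8 kcal/mol.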